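`[H]/N=N\[C:4](=O)[NH:6][CH3:8]`

Notes to self, on this step. C4-H8 has to form. C8-H8 has to break, and N6-C4 has to break too. C8-N6 rises to a double bond. The step as drawn: `[H]/N=N\[C:4](=O)[NH:6][CH3:8]>>[NH:6]=[CH2:8].[H]/N=N\[CH:4]=O`.

Reading the structures, slowly. The reactant `[H]/N=N\[C:4](=O)[NH:6][CH3:8]` has a carbonyl carbon, C4, that carries the oxygen, the amide nitrogen N6, and a nitrogen of the chain with the nitrogen-nitrogen double bond. N6 carries one hydrogen of its own and the methyl carbon C8. H8 is one of the three hydrogens on C8. Now the two products. `[CH2:8]=[NH:6]` holds N6 and C8, joined by a double bond, with N6 keeping its hydrogen and C8 keeping its other two. `[H]/N=N\[CH:4]=O` keeps C4 with its oxygen and the nitrogen chain, and the former H8 now sits on C4. So H8 travels from C8 to C4, and N6 and C8 leave as one small molecule. Four atoms carry all of this: C4, N6, C8 and H8. At the transition state these reacting atoms form a ring of four atoms.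

Open questions for the path. Where does the transition state lie? How high is it? And do the bonds change together or one after the other?

Conventions, so that I can read this back later. Barriers are counted from the minimum at the reactant end of the path; unless something else is named they are given in electronic energy, in the gas phase, at B3LYP-D3(BJ)/def2-SVP. By bond order is meant the Wiberg bond order in the IAO basis, by charge the IAO charge.

Location of the saddle point: the transition state lies at 46% of the stretch of the path in which the bonds change, and judged by how far the bond changes have come, the transition state is late.

Height next. The calculation gives the step a barrier of 96.3 kcal/mol in electronic energy above the minimum at the reactant end of the path at B3LYP-D3(BJ)/def2-SVP in the gas phase. Beside it stands a barrier of 95.6 kcal/mol in electronic energy above the minimum at the reactant end of the path at ωB97M-V/def2-TZVP//B3LYP-D3(BJ)/def2-SVP in the gas phase.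

Next point on the path. The things to look at are where H8 stands between C4 and C8, and what remains of N6-C4. At 51% of the stretch of the path in which the bonds change the electronic energy at B3LYP-D3(BJ)/def2-SVP in the gas phase is 95.1 kcal/mol above the minimum at the reactant end of the path, with C4-H8 at 1.20 Å (bond order 0.69), C8-H8 at 1.77 Å (0.13), N6-C4 at 1.63 Å (0.64).

Now the question of order, starting with the two bonds that share H8. Along the path C8-H8 and C4-H8 change together. Bond by bond, C8-H8 is half changed at 38% of the stretch of the path in which the bonds change, C4-H8 is half changed at 41% of that stretch, and N6-C4 is half changed at 49% of that stretch.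

What remains of C8-H8 and N6-C4 further along, and where has H8 gone by then? At 99% of the stretch of the path in which the bonds change the electronic energy at B3LYP-D3(BJ)/def2-SVP in the gas phase is 65.0 kcal/mol above the minimum at the reactant end of the path, with C4-H8 at 1.13 Å (bond order 0.88), C8-H8 at 2.27 Å (0.00), N6-C4 at 2.04 Å (0.22). At 99% of that stretch the path is not yet at its end: the energy there lies 22.6 kcal/mol above the minimum at the product end of the path. The step carries a reaction energy of 42.4 kcal/mol in electronic energy between the minima at the two ends of the path at B3LYP-D3(BJ)/def2-SVP in the gas phase.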